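A careful reader starts by asking what was on the table. The forecaster had this drawing: `Clc1ccccc1[N:8]=[N+:1]=[N-:7].CN(C)[CH:4]=[CH2:6]>>CN(C)[C@@H:4]1[N:7]=[N:1][N:8](c2ccccc2Cl)[CH2:6]1`. It could see which atoms carry which groups, which bonds change, and the level and medium of the calculation; it could see no number from that calculation. As drawn, from left to right, this step is a 1,3-dipolar cycloaddition of an azide to an alkene. Partner A is `[N-:7]=[N+:1]=[N:8]c1ccccc1Cl`, which bears N1, N7 and N8, and partner B is `[CH2:6]=[CH:4]N(C)C`, which bears C4 and C6. On the drawing, N8 carries the aryl ring with its ortho chlorine and N7 is the terminal nitrogen. C4 bears the dimethylamino group and C6 is the methylene end. Two bonds must form, N8-C6 and N7-C4, and a ring of five atoms closes.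

What could be inferred from that alone? The forecaster reasoned that the dimethylamino group would push density onto C6 and make it the nucleophilic end. It reasoned, mistakenly, that N8 should be the electrophilic end, since the aryl ring and the chlorine would pull density away; in an azide the electrophilic end is the terminal nitrogen, here N7. The forecaster concluded that N8-C6 should be well advanced at the transition state and that N7-C4 would lag behind it. Both new bonds should still be long there, with N7-C4 the longer of the two. The forecaster expected a strongly exothermic step that forms two sigma bonds and a ring, so the transition state should stand early on the path. It argued that the amino group should narrow the frontier-orbital gap and that the barrier should be low.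

Each of those expectations needs a number before it counts. What must be established first is the saddle point between the two sides. The optimised structure has a single imaginary frequency of 387i cm-1, and along the path the bonds change in one stage. What share of that motion belongs to each new bond? Of the stretching of the two forming bonds in the imaginary mode, N8-C6 makes up 51%.

How long are the two bonds at that point? The calculation puts the first of the questions to the bond at the aryl nitrogen, with an N8-C6 distance of 2.04 Å at the transition state. The forecast of 2.05 Å for N8-C6 was 0.01 Å too long, which counts as a hit. Across the ring, the structure has an N7-C4 distance of 2.17 Å. The forecast of 2.65 Å for N7-C4 was 0.48 Å too long.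

A distance needs a reference. The product has an N8-C6 distance of 1.45 Å at the product end of the path and an N7-C4 distance of 1.51 Å. How far, then, have the bonds come? Bond orders are Wiberg bond orders in the IAO basis, at B3LYP-D3(BJ)/def2-SVP. The saddle point has N8-C6 with a bond order of 0.40 at the transition state and N7-C4 with a bond order of 0.35. The bonds already present in the partners stand at N8-N1 with a bond order of 1.32, C6-C4 with a bond order of 1.40 and N7-N1 with a bond order of 2.05. N8-C6 stands at 41% of its change in bond order, and N7-C4 stands at 37% of its change in bond order. N8-C6 and N7-C4 are about equally far along at the transition state. The two forming bonds have made 39% of their change in bond order on average at the transition state. The blind forecast that the transition state would be early holds: the saddle point is early.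

Energies come next, and their terms need stating. The level is ωB97M-V/def2-TZVP//B3LYP-D3(BJ)/def2-SVP in the gas phase, the energies are given in enthalpy and a barrier is counted from the separated molecules, unless something else is named. What does the whole step release? Between its two ends stands a -26.7 kcal/mol reaction energy in enthalpy between the separate, relaxed molecules of the two sides at ωB97M-V/def2-TZVP//B3LYP-D3(BJ)/def2-SVP in the gas phase.

What has to be paid to reach the saddle point, and by which partner? The electronic distortion energy of partner B at B3LYP-D3(BJ)/def2-SVP in the gas phase, 8.8 kcal/mol, is smaller than that of partner A, 26.5 kcal/mol. The 26.5 kcal/mol of electronic energy to distort partner A, the 8.8 kcal/mol of electronic energy to distort partner B and the electronic interaction energy of -20.5 kcal/mol between them add up to the barrier of 14.8 kcal/mol in electronic energy above the separated molecules at B3LYP-D3(BJ)/def2-SVP in the gas phase.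

One question is still open, the height of the climb itself. The calculation arrives at a barrier of 21.8 kcal/mol in enthalpy above the separated molecules at ωB97M-V/def2-TZVP//B3LYP-D3(BJ)/def2-SVP in the gas phase. The blind forecast of 12.0 kcal/mol for the barrier in enthalpy above the separated molecules at ωB97M-V/def2-TZVP//B3LYP-D3(BJ)/def2-SVP in the gas phase was 9.8 kcal/mol too low.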